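`COC(=O)[C:3](C#N)=[N+:5]=[N-:9].C[C:1]#[C:2]Br`

The diazo carbon C3 carries an ester group and a cyano group, and the alkyne has a methyl group on C1 and a bromine on C2: `COC(=O)[C:3](C#N)=[N+:5]=[N-:9].C[C:1]#[C:2]Br>>COC(=O)[C@@:3]1(C#N)[N:5]=[N:9][C:1](C)=[C:2]1Br`.

The step drawn here, read from left to right, is a 1,3-dipolar cycloaddition of a diazo compound to an alkyne.

In the diazo compound, C3 is bonded to N5 and N5 to N9, a chain of three atoms with a formal plus charge on N5 and a formal minus charge on N9. The other molecule is a three-carbon alkyne with its triple bond between C1 and C2. Two new bonds form, each joining an end of the chain to an alkyne carbon. C3-C2 forms between the carbon with the ester and cyano groups and the carbon with the bromine. N9-C1 forms between the end nitrogen and the carbon with the methyl group. C3-N5 drops to a single bond, and the triple bond C2-C1 becomes a double bond. The product is a five-membered ring with no formal charges, and N5 and N9 stand side by side in it, joined by a double bond. C3 has four single bonds in the product, to the ester carbon, the cyano carbon, N5 and C2, and it is drawn as a stereocentre.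

Barriers are told in electronic energy, at B3LYP-D3(BJ)/def2-SVP; every barrier is taken from the separated molecules; nothing was optimised in a solvent model: the gas-phase geometries are kept, and the energy in such a model is computed on them as they are. The barrier of this step is 17.3 kcal/mol in the gas phase, 18.6 kcal/mol in a conductor-like polarizable continuum model of toluene; that makes a shift of +1.3 kcal/mol. In the class as counted, 739 steps, eight of ten shifts lie from +0.1 kcal/mol to +1.7 kcal/mol, around a median of +1.0 kcal/mol; this step, itself counted, lies within that span. For a further step that belongs to this class, add 1.0 kcal/mol to the value in the gas phase, and the result estimates that step's barrier in the conductor-like model of toluene, the margin being 0.9 kcal/mol, the farthest that the span runs from its median; no error of a continuum model is in that margin, only the spread of the shift; with 0.9 kcal/mol of margin on 1.0 kcal/mol, eight cases of ten share the sign of the shift, while its size runs from +0.1 kcal/mol to +1.7 kcal/mol: which way is settled, how far is not. Carried out on this step, the rule gives 17.3 kcal/mol plus 1.0 kcal/mol, that is 18.3 kcal/mol, beside 18.6 kcal/mol computed in the conductor-like model of toluene; the gap, 0.3 kcal/mol, lies inside the margin; without the 1.0 kcal/mol of the rule the gap is 1.3 kcal/mol.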